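Notes to self, four-ring closure between `O=C(O)O` and `C/C=C\N`. Start at the reactant end, where nothing has changed yet. With labels the two partners are `O[C:2](O)=[O:4]` and `C/[CH:9]=[CH:7]\N`. In the acid partner, C2 carries two hydroxyl groups and is double-bonded to O4. In the other partner, C7 bears the amino group, C9 bears the methyl group, and the two carbons share a double bond.

The product is `C[C@H:9]1[O:4][C:2](O)(O)[C@H:7]1N`. Reading it against the reactants gives the bookkeeping. C7-C2 forms. C9-O4 forms. C7-C9 drops to a single bond, and C2-O4 drops to a single bond as well. The product ring as drawn has four members, one oxygen and three carbons, and both hydroxyl groups stay on C2. At the saddle point the reacting atoms C2, O4, C9 and C7 form a ring of four atoms.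

Questions I want settled while walking the path. How high is the climb? Where on the path does the transition state sit? How many stages does the path have? Where does each of the two new bonds reach its midpoint?

Conventions, so I do not have to look them up again: unless something else is named, an energy here is an electronic energy at B3LYP-D3(BJ)/def2-SVP in the gas phase, and a barrier is counted from the complex of the two partners. Also, by bond order is meant the Wiberg bond order in the IAO basis.

On the number of stages, the path has a single stage. That leaves one saddle point to find and one set of bond changes to follow.

Take a point on the way up and look at the two gaps across the ring, carbon to carbon and carbon to oxygen. In the calculation, 25% into the stretch of the path in which the bonds change, the electronic energy at B3LYP-D3(BJ)/def2-SVP in the gas phase stands at 72.0 kcal/mol above the complex of the two partners; C7-C2 is 2.06 Å long (bond order 0.23), C9-O4 is 2.06 Å long (0.11).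

Next thing to locate is the top itself. According to the computed path, the transition state lies at 36% of the stretch of the path in which the bonds change. In terms of bond progress, judged by how far the bond changes have come, the transition state is early.

Now the midpoints of the two new bonds, each taken separately. For the carbon-carbon contact, C7-C2 is half changed at 39% of the stretch of the path in which the bonds change. For the carbon-oxygen contact, C9-O4 is half changed at 47% of that stretch.

Then a point on the product side of the top, again watching the same two distances and their bond orders. There, 48% into the stretch of the path in which the bonds change, the electronic energy at B3LYP-D3(BJ)/def2-SVP in the gas phase stands at 72.6 kcal/mol above the complex of the two partners; C7-C2 is 1.88 Å long (bond order 0.60), C9-O4 is 1.94 Å long (0.48).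

What remains is the height of the climb, and I keep both levels side by side for later reference. The path's own level gives a barrier in electronic energy above the complex of the two partners at B3LYP-D3(BJ)/def2-SVP in the gas phase that comes to 76.1 kcal/mol. The single-point refinement on the same geometries yields a barrier in electronic energy above the complex of the two partners at ωB97M-V/def2-TZVP//B3LYP-D3(BJ)/def2-SVP in the gas phase that comes to 73.0 kcal/mol.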